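Here is the step for today, and keep your eye on the labels: `COC(=O)[C:3]([CH2:2][CH2:5][C:6](F)=[CH2:1])=[CH2:4]>>COC(=O)[C:3](=[CH2:2])[CH2:4][CH2:1][C:6](F)=[CH2:5]`. One bond has to be made, C1-C4, and one has to be broken, C5-C2. Where do those atoms sit? Read the chain of the reactant from one end: C4 is double-bonded to C3, C3 is joined to C2, C2 to C5, C5 to C6, and C6 is double-bonded to C1. C3 carries the ester group and C6 carries the fluorine. What becomes of the two double bonds? Look across to the product: C3-C4 drops to a single bond and C1-C6 drops to a single bond, while C2-C3 rises to a double bond and C6-C5 rises to a double bond. The step drawn here, read from left to right, is a Cope rearrangement. The molecules on the two sides of this step are the same, though atoms have changed places: the step is degenerate. At the saddle point the reacting atoms form a ring of six atoms, and these six lie roughly as in the boat form of cyclohexane, not as in its chair form.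

The saddle point and the minima on both sides were optimised at B3LYP-D3(BJ)/def2-SVP, and every other level you meet today is a single point on those geometries. How high is the barrier at that level? What does each other level do to that number? Before any number, one convention: energies are given in electronic energy at B3LYP-D3(BJ)/def2-SVP in the gas phase and a barrier is counted from the reactant at its lowest located minimum, unless something else is named.

Begin with the shifts. You take one functional with three basis sets in turn, then a second functional. For the opening single point, with B3LYP-D3(BJ)/def2-SVP as the reference, M06-2X/6-31G(d)//B3LYP-D3(BJ)/def2-SVP gives a barrier, counted from the reactant at its lowest located minimum, that is 3.6 kcal/mol higher, in electronic energy in the gas phase. Now a second basis set: with B3LYP-D3(BJ)/def2-SVP as the reference, M06-2X/6-311+G(d,p)//B3LYP-D3(BJ)/def2-SVP gives a barrier, counted from the reactant at its lowest located minimum, that is 3.6 kcal/mol higher, in electronic energy in the gas phase. A third basis set comes next: with B3LYP-D3(BJ)/def2-SVP as the reference, M06-2X/def2-TZVP//B3LYP-D3(BJ)/def2-SVP gives a barrier, counted from the reactant at its lowest located minimum, that is 4.0 kcal/mol higher, in electronic energy in the gas phase. Now keep that basis set and change the functional: with B3LYP-D3(BJ)/def2-SVP as the reference, ωB97X-D/def2-TZVP//B3LYP-D3(BJ)/def2-SVP gives a barrier, counted from the reactant at its lowest located minimum, that is 5.6 kcal/mol higher, in electronic energy in the gas phase.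

Those are the shifts. How high is each barrier itself? The reference level carries a barrier of 35.8 kcal/mol at B3LYP-D3(BJ)/def2-SVP in the gas phase, in electronic energy, above the reactant at its lowest located minimum. The opening single point gives a barrier of 39.4 kcal/mol at M06-2X/6-31G(d)//B3LYP-D3(BJ)/def2-SVP in the gas phase, in electronic energy, above the reactant at its lowest located minimum. The second one has a barrier of 39.4 kcal/mol at M06-2X/6-311+G(d,p)//B3LYP-D3(BJ)/def2-SVP in the gas phase, in electronic energy, above the reactant at its lowest located minimum. With the third you get a barrier of 39.8 kcal/mol at M06-2X/def2-TZVP//B3LYP-D3(BJ)/def2-SVP in the gas phase, in electronic energy, above the reactant at its lowest located minimum. The last single point, on the second functional, shows a barrier of 41.4 kcal/mol at ωB97X-D/def2-TZVP//B3LYP-D3(BJ)/def2-SVP in the gas phase, in electronic energy, above the reactant at its lowest located minimum.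

Now the reaction energies. The reference level carries a reaction energy of 0.0 kcal/mol at B3LYP-D3(BJ)/def2-SVP in the gas phase, in electronic energy, between the reactant and the product, each at its lowest located minimum. The single points begin with a reaction energy of 0.0 kcal/mol at M06-2X/6-31G(d)//B3LYP-D3(BJ)/def2-SVP in the gas phase, in electronic energy, between the reactant and the product, each at its lowest located minimum and a reaction energy of 0.0 kcal/mol at M06-2X/6-311+G(d,p)//B3LYP-D3(BJ)/def2-SVP in the gas phase, in electronic energy, between the reactant and the product, each at its lowest located minimum. Then come a reaction energy of 0.0 kcal/mol at M06-2X/def2-TZVP//B3LYP-D3(BJ)/def2-SVP in the gas phase, in electronic energy, between the reactant and the product, each at its lowest located minimum and a reaction energy of 0.0 kcal/mol at ωB97X-D/def2-TZVP//B3LYP-D3(BJ)/def2-SVP in the gas phase, in electronic energy, between the reactant and the product, each at its lowest located minimum.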